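From `CO[CH:5]=[C:1]=O.CC[C:3](C)=[C:4]=O>>CC[C@@:3]1(C)[C:1](=O)[C@H:5](OC)[C:4]1=O`, the bonds to make are C5-C4 and C1-C3, while C5-C1 and C3-C4 each drop to a single bond.

As drawn, from left to right, this step is a [2+2] cycloaddition of two ketenes to a cyclobutane-1,3-dione.

Left side, two molecules. The first is `CO[CH:5]=[C:1]=O`, methoxyketene: its end carbon C5 carries the methoxy group and a hydrogen, and its central carbon is C1. The second is `CC[C:3](C)=[C:4]=O`, ethylmethylketene: its end carbon C3 carries the ethyl and methyl groups, and its central carbon is C4. Right side, one molecule, `CC[C@:3]1(C)[C:4](=O)[C@@H:5](OC)[C:1]1=O`: a four-membered all-carbon ring with two ketone groups on it. Worth keeping straight for later: each new bond joins the end carbon of one ketene to the central carbon of the other, never end to end or centre to centre. C1 and C4 are the ketone carbons of the product, and no bond joins them. C3 comes out as a quaternary ring carbon, and C5 as a ring carbon that still holds its hydrogen. No atom leaves in this step. The product as drawn has a defined configuration at both C3 and C5, and neither ketene has a stereocentre.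

The geometries, the harmonic frequencies and the energies all come from one level, B3LYP-D3(BJ)/def2-SVP in the gas phase; throughout this class two molecules become one; both reaction energies are differences between the separate, relaxed molecules of the two sides, product side less reactant side. The electronic reaction energy of this step, -36.6 kcal/mol, becomes -33.2 kcal/mol with zero-point energy: the correction amounts to +3.4 kcal/mol. Zero-point energy is what vibrations hold even at absolute zero; where two molecules join, part of their translation and rotation turns into new vibrations, which add to the product side's zero-point energy. Across all classes, over 22,029 computed steps in which two molecules become one (none larger than 28 non-hydrogen atoms), the median of the corrections is +4.5 kcal/mol and four in five fall between +3.4 kcal/mol and +5.6 kcal/mol; a step of an unknown class can go by this: add 4.5 kcal/mol to its electronic reaction energy, give or take 1.1 kcal/mol. That margin comes from the classes counted, most of them cycloadditions, and holds less often outside them. Set apart as this class, 52 counted steps show a median correction of +3.4 kcal/mol, with +3.2 kcal/mol to +3.7 kcal/mol for four in five; this step's own correction lies inside that range. The class's rule gives a further step's reaction energy with zero-point energy as its electronic reaction energy plus 3.4 kcal/mol, give or take 0.3 kcal/mol, that range's farthest reach from its median; the margins told here describe the correction's spread, not the reaction energy's accuracy. Worked on this step, the rule by the count of molecules gives -32.1 kcal/mol; computed: -33.2 kcal/mol; 1.1 kcal/mol apart, inside the count's margin of 1.1 kcal/mol. The class's rule on this step: -36.6 kcal/mol plus 3.4 kcal/mol gives -33.2 kcal/mol, which is the computed value to the tenth; on this step the class's rule is the closer of the two.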